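Bonds to make and break in `COC(=O)c1ccc([CH2:7][S:9][S@@:3](C)=[O:4])cc1>>COC(=O)c1ccc([CH:7]=[S:9])cc1.C[S:3][OH:4]`: H7-O4 has to form, and H7-C7 and S9-S3 have to break. The step drawn here, read from left to right, is a syn elimination of a thiosulfinate over five centres, giving a thiocarbonyl compound and a sulfenic acid.

The reactant `COC(=O)c1ccc([CH2:7][S:9][S@@:3](C)=[O:4])cc1` is a single molecule: a benzene ring with a methyl ester group on one ring carbon and, in the para position, the carbon C7. C7 is a methylene carbon. It bears H7, a second hydrogen and the ring, and its fourth bond goes to S9. S9 is a divalent sulfur with two neighbours, C7 and S3. S3 carries a methyl group, a double bond to O4 and its link to S9, and it is drawn as a stereocentre with one defined configuration. O4 is terminal, bonded to S3 alone, and it is the atom that takes up H7. At the saddle point the reacting atoms form a ring of five atoms: H7, C7, S9, S3 and O4.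

The step gives two molecules. One is `COC(=O)c1ccc([CH:7]=[S:9])cc1`, where C7-S9 rises to a double bond and C7 now bears one hydrogen and the ring. The other is the sulfenic acid `C[S:3][OH:4]`, where S3-O4 drops to a single bond, O4 now bears the former H7, and S3 has two bonds, to the methyl group and to O4.

Counted from the reactant at its lowest located minimum: electronic energies, gas phase, geometries from B3LYP-D3(BJ)/def2-SVP throughout. +10.5 kcal/mol: by so much this step's barrier moves from B3LYP-D3(BJ)/def2-SVP, 14.9 kcal/mol, to ωB97M-V/def2-TZVP, 25.4 kcal/mol. Its class, 96 steps computed alike, has a median of +10.6 kcal/mol for that change, with eight of ten from +9.5 kcal/mol to +11.8 kcal/mol: this step lies inside that span. For a next step computed alike expect the barrier at ωB97M-V/def2-TZVP within 1.2 kcal/mol of its barrier at B3LYP-D3(BJ)/def2-SVP plus the class's median: the sum lay that near in eight of ten or more of the steps counted. If nothing is added, this step's barrier at B3LYP-D3(BJ)/def2-SVP is 10.5 kcal/mol off the one at ωB97M-V/def2-TZVP; once the median is added the distance is 0.1 kcal/mol (the sum: 25.5 kcal/mol): within the allowance. This step belongs to the 96 steps counted.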